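Notes to self on the enol ether fragmentation. What the forecaster could see: the drawn structures, the list of bonds that change, the level and the medium. What it could not see: any number of the calculation. The reactant is `C=C(CC(=O)CN)OC`, with labels `NCC(=O)C[C:8]([O:2][CH3:4])=[CH2:3]`. It falls apart into the alkyne `C#CCC(=O)CN`, formaldehyde `C=O` and dihydrogen `[H][H]`.

Reading the drawing: H3 sits on the vinyl carbon C3, H4 on the methyl carbon C4, and O2 links C4 to C8. H4-H3 forms. C4-H4 breaks, C3-H3 breaks, and C8-O2 breaks. C4-O2 rises to a double bond, and the drawn double bond between C8 and C3 ends as the triple bond of the alkyne. The ketone and the amine stand further down the chain and are drawn the same on both sides. The reacting atoms close a ring of six atoms at the transition state.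

Now the forecast. The forecaster reasoned that two strong bonds from carbon to hydrogen and a carbon-oxygen single bond are given up, and that only one new sigma bond is fully made in return. It reasoned that the tightening pi bonds would not pay for the rest. The forecaster thought the ketone and the aminomethyl group too remote to help. It argued that making dihydrogen from two carbon-bound hydrogens should require the hydrogens to come very close while their bonds to carbon are already breaking. The transition state was therefore expected to look like the products and to sit late, and the climb was expected to be costly. For the geometry, C4-H4 should be stretched beyond a normal bond to hydrogen, and H4-H3 should be somewhat longer than in free dihydrogen.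

Geometry comes next in my notes. The methyl hydrogen starts with C4-H4 at 1.10 Å at the reactant end of the path, and the optimised saddle point has C4-H4 at 1.56 Å at the transition state. The forecast of 1.48 Å for C4-H4 is 0.08 Å shorter than the calculated value and counts as a hit. The new bond between the two hydrogens appears as H4-H3 at 0.91 Å, against H4-H3 at 0.76 Å at the product end of the path. On this distance, the blind forecast of 0.95 Å for H4-H3 at the transition state is 0.04 Å longer than the calculated value and counts as a hit. For completeness, the other two breaking bonds show up as C8-O2 at 2.22 Å and C3-H3 at 1.47 Å. The saddle point carries a single imaginary frequency of 885i cm-1; of the stretching of the four forming and breaking bonds in the imaginary mode, C4-H4 makes up 44%, and of the stretching of the four forming and breaking bonds in the imaginary mode, C3-H3 makes up 34%.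

Convention for what comes now: charges are IAO charges and bond orders are Wiberg bond orders in the IAO basis, at B3LYP-D3(BJ)/def2-SVP. Bond by bond, C8-O2 has covered 80% of the way to its product bond order at the transition state, and H4-H3 has covered 53% of the way to its product bond order. For the two bonds from carbon to hydrogen, at the transition state, C4-H4 and C3-H3 are about equally far along. Over the whole set, the four forming and breaking bonds have made 66% of their change in bond order on average at the transition state. As to where the saddle point sits, the blind forecast that the transition state would be late holds: the transition state is late. Also worth keeping: the path runs in one stage.

Energies close these notes, and here the level is ωB97M-V/def2-TZVP//B3LYP-D3(BJ)/def2-SVP in the gas phase and the energies are given in electronic energy, unless something else is named; a barrier is counted from the minimum at the reactant end of the path. From end to end the step costs a 61.7 kcal/mol reaction energy in electronic energy between the minima at the two ends of the path at ωB97M-V/def2-TZVP//B3LYP-D3(BJ)/def2-SVP in the gas phase. The geometry level itself yields a 92.9 kcal/mol barrier in electronic energy above the minimum at the reactant end of the path at B3LYP-D3(BJ)/def2-SVP in the gas phase. A second functional returns a 99.2 kcal/mol barrier in electronic energy above the minimum at the reactant end of the path at M06-2X/def2-TZVP//B3LYP-D3(BJ)/def2-SVP in the gas phase. The number to remember is a 98.1 kcal/mol barrier in electronic energy above the minimum at the reactant end of the path at ωB97M-V/def2-TZVP//B3LYP-D3(BJ)/def2-SVP in the gas phase. Against that value, the blind forecast of 86.0 kcal/mol for the barrier in electronic energy above the minimum at the reactant end of the path at ωB97M-V/def2-TZVP//B3LYP-D3(BJ)/def2-SVP in the gas phase lies 12.1 kcal/mol under the calculated value.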